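I start with what is drawn. The dipole is `C=C[C:8]#[N+:4][O-:7]`: a vinyl group sits on C8, then come N4 and O7. The alkene is `[CH2:2]=[C:1](Cl)C(=O)OC`: C1 carries a chlorine and a methyl ester group, and C2 is a plain methylene end. In the product `C=C[C:8]1=[N:4][O:7][CH2:2][C@:1]1(Cl)C(=O)OC` the bond C8-C1 forms and the bond O7-C2 forms, so a ring closes. C1-C2 drops to a single bond, and C8-N4 drops from a triple to a double bond.

How high is the climb? The forecaster reasoned that the chlorine and the ester group on C1 should speed the attack of the dipole's carbon end. It also expected an extra cost at the transition state, since C8 would have to approach the substituted carbon of the alkene. For the reaction energy, the forecaster reasoned that trading two pi bonds for two sigma bonds should release much energy, and it expected the new quaternary carbon to take only slightly from that.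

Now I need a convention: the level is ωB97M-V/def2-TZVP//B3LYP-D3(BJ)/def2-SVP in the gas phase and the energies are given in electronic energy, unless something else is named; a barrier is counted from the separated molecules. In that convention the saddle point stands for a barrier of 12.9 kcal/mol in electronic energy above the separated molecules at ωB97M-V/def2-TZVP//B3LYP-D3(BJ)/def2-SVP in the gas phase. On the height: the blind forecast of 13.0 kcal/mol for the barrier in electronic energy above the separated molecules at ωB97M-V/def2-TZVP//B3LYP-D3(BJ)/def2-SVP in the gas phase was 0.1 kcal/mol too high, which counts as a hit. Across the whole step I get a reaction energy in electronic energy between the separate, relaxed molecules of the two sides at ωB97M-V/def2-TZVP//B3LYP-D3(BJ)/def2-SVP in the gas phase that comes to -46.1 kcal/mol. The blind forecast of -44.0 kcal/mol for the reaction energy in electronic energy between the separate, relaxed molecules of the two sides at ωB97M-V/def2-TZVP//B3LYP-D3(BJ)/def2-SVP in the gas phase was 2.1 kcal/mol too high.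

Next I change the kind of energy, one step at a time. With zero-point energy, going from electronic energy to electronic energy with zero-point energy at B3LYP-D3(BJ)/def2-SVP in the gas phase moves the barrier, counted from the separated molecules, by 0.8 kcal/mol, which counts as about the same. For the enthalpy, going from electronic energy to enthalpy at B3LYP-D3(BJ)/def2-SVP in the gas phase moves the barrier, counted from the separated molecules, by 0.3 kcal/mol, which counts as about the same. Then the free energy: going from electronic energy to free energy (harmonic, 1 atm) at B3LYP-D3(BJ)/def2-SVP in the gas phase raises the barrier, counted from the separated molecules, by 13.5 kcal/mol. With the low modes treated otherwise, going from electronic energy to free energy (low modes after Grimme, 1 atm) at B3LYP-D3(BJ)/def2-SVP in the gas phase raises the barrier, counted from the separated molecules, by 14.2 kcal/mol. The standard state names the concentration or pressure at which every species is counted. At the molar state the same saddle point means a barrier of 24.5 kcal/mol in free energy (harmonic, 1 M) above the separated molecules at ωB97M-V/def2-TZVP//B3LYP-D3(BJ)/def2-SVP in the gas phase.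

Finally I move the zero. The two partners form a complex on the way in, and from it I find a barrier of 18.2 kcal/mol in electronic energy above the complex of the two partners at ωB97M-V/def2-TZVP//B3LYP-D3(BJ)/def2-SVP in the gas phase.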